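The six-membered ring of `COc1cccc[n:2]1` holds the nitrogen N2, and the ring carbon beside N2 carries a methoxy group. In `C#C[CH2:6][Br:9]`, C6 is a methylene carbon bonded to Br9 on one side and to the alkyne on the other. The reaction as drawn is `COc1cccc[n:2]1.C#C[CH2:6][Br:9]>>C#C[CH2:6][n+:2]1ccccc1OC.[Br-:9]`. N2-C6 forms and C6-Br9 breaks. N2 carries a formal positive charge on the right-hand side, and Br9 stands alone there as bromide. The methoxy group and the alkyne appear on both sides as drawn. The step drawn here, read from left to right, is a Menshutkin-type alkylation of an azine at nitrogen by an alkyl halide.

What might one foresee from these structures? The forecaster pictured one substitution at C6 through a single transition state. Both bond changes should share a single stage. The forecaster reasoned that the alkyne next to C6 would help the substitution along. It argued that bromide would be a good leaving group. The barrier should then lie below that of an unactivated alkyl bromide. The forecaster reasoned that charge separation in a polar medium would stretch C6-Br9 further than N2-C6 had formed, so the breaking of C6-Br9 should run ahead. The transition state should be central.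

Two conventions are needed for the path. The level is B3LYP-D3(BJ)/ma-def2-SVP (with p functions on hydrogen) in a conductor-like polarizable continuum model of acetonitrile and the energies are given in electronic energy, unless something else is named; a barrier is counted from the complex of the two partners; the geometries were optimised in that medium too. The bond orders are of Wiberg's kind, in the IAO basis.

How far does C6 stand from N2 and from Br9 at the opening of the stretch? At 1% of the stretch of the path in which the bonds change the electronic energy at B3LYP-D3(BJ)/ma-def2-SVP (with p functions on hydrogen) in a conductor-like polarizable continuum model of acetonitrile is 5.6 kcal/mol above the complex of the two partners, with N2-C6 at 2.64 Å (bond order 0.04), C6-Br9 at 2.07 Å (0.87).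

Where does the transition state lie? The transition state lies at 45% of the stretch of the path in which the bonds change. The blind forecast that the transition state would be central holds: the two forming and breaking bonds have made 41% of their change in bond order at the transition state, on average: by that measure (under 40% early, over 60% late) it is central; where it lies on the way, in per cent of the stretch, is another measure.

How high is the summit? The calculation gives a barrier in electronic energy above the complex of the two partners at ωB97M-V/def2-TZVP//B3LYP-D3(BJ)/ma-def2-SVP (with p functions on hydrogen) in a conductor-like polarizable continuum model of acetonitrile that comes to 20.7 kcal/mol. The path itself has a barrier in electronic energy above the complex of the two partners at B3LYP-D3(BJ)/ma-def2-SVP (with p functions on hydrogen) in a conductor-like polarizable continuum model of acetonitrile that comes to 13.9 kcal/mol. The blind forecast of 18.0 kcal/mol for the barrier in electronic energy above the complex of the two partners at B3LYP-D3(BJ)/ma-def2-SVP (with p functions on hydrogen) in a conductor-like polarizable continuum model of acetonitrile came out 4.1 kcal/mol too high.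

Which of the two bonds changes when? C6-Br9 reaches half of its change at 44% of the stretch of the path in which the bonds change, and N2-C6 reaches half of its change at 61% of that stretch. The blind forecast that C6-Br9 would change before N2-C6 along the path has the numbers leaning in its favour: they put C6-Br9 ahead, though not by enough on every measure for a firm call.

How many stages does the path have? The forecast that the path would run in one stage holds: along the path the bonds change in one stage.

What do N2-C6 and C6-Br9 look like on the far side of the summit? At 75% of the stretch of the path in which the bonds change the electronic energy at B3LYP-D3(BJ)/ma-def2-SVP (with p functions on hydrogen) in a conductor-like polarizable continuum model of acetonitrile is 6.0 kcal/mol above the complex of the two partners, with N2-C6 at 1.88 Å (bond order 0.63), C6-Br9 at 2.80 Å (0.14).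

At 75% of that stretch the path is not yet at its end: the energy there lies 25.9 kcal/mol above the minimum at the product end of the path. The whole step comes with a reaction energy in electronic energy between the minima at the two ends of the path at B3LYP-D3(BJ)/ma-def2-SVP (with p functions on hydrogen) in a conductor-like polarizable continuum model of acetonitrile that comes to -19.9 kcal/mol.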